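`C[C@:9]1(c2cccnc2)[CH2:4][O:8][C:1]1=O`

A methyl group and a pyridine ring sit on C9, and C9 stands in the ring beside the carbonyl carbon C1, in `C[C@:9]1(c2cccnc2)[CH2:4][O:8][C:1]1=O>>C[C:9](c1cccnc1)=[C:1]=O.[CH2:4]=[O:8]`. The step drawn here, read from left to right, is a [2+2] cycloreversion of a beta-lactone to a ketene and a carbonyl compound.

What does the reactant hold? `C[C@:9]1(c2cccnc2)[CH2:4][O:8][C:1]1=O` has a ring of four atoms: C9, the methylene carbon C4, the ring oxygen O8 and C1, with a bond from C1 back to C9 closing it. C1 bears a doubly bonded oxygen outside the ring, besides its bonds to O8 and C9. C4 bears two hydrogens. C9 has four different neighbours, the methyl carbon, a pyridine carbon, C4 and C1, so it is a stereocentre as drawn.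

How is the pyridine ring attached? It is joined to C9 through a ring carbon that has one further carbon between it and the ring nitrogen. That nitrogen carries no hydrogen and no formal charge. The drawn reaction changes no bond in the pyridine ring or the methyl group.

Which ring bonds are lost? C9-C4 breaks, and O8-C1 breaks. These two bonds lie on opposite sides of the ring and share no atom.

What is new in the products? The ring is gone, and two molecules stand in its place. C9-C1 rises to a double bond in the ketene `C[C:9](=[C:1]=O)c1cccnc1`, where C1 bears double bonds to C9 and to its oxygen, and C9 bears the methyl group and the pyridine ring. C4-O8 rises to a double bond in formaldehyde, `[CH2:4]=[O:8]`, where C4 keeps its two hydrogens.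

On geometries from B3LYP-D3(BJ)/def2-SVP throughout: electronic energies in the gas phase, with barriers from the reactant at its lowest located minimum.

From M06-2X/def2-TZVP to ωB97M-V/def2-TZVP this step's barrier goes from 62.5 kcal/mol to 63.5 kcal/mol: by +1.0 kcal/mol. For that change the class's median is +0.7 kcal/mol over 161 steps computed alike; eight of ten lie between +0.1 kcal/mol and +1.6 kcal/mol; this step lies inside that span. A next step of this class computed alike: its barrier at M06-2X/def2-TZVP plus the class's median, give or take 0.9 kcal/mol, is what to expect at ωB97M-V/def2-TZVP: it held in eight of ten or more of these steps. On this step itself 62.5 kcal/mol with the median added gives 63.2 kcal/mol, 0.3 kcal/mol from the 63.5 kcal/mol at ωB97M-V/def2-TZVP: within that allowance.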